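`CC(C)/[CH:3]=[S+:8]/[O-:9].C[C:6](C1CC1)=[CH2:5]`

What can be read off the structures as drawn? The molecule `CC(C)/[CH:3]=[S+:8]/[O-:9]` carries an isopropyl group on C3, and C3 is joined to S8, which bears O9. Each alkene ends in the methylene C5, and each has a methyl group on C6. Only the second group on C6 differs: cyclopropyl in `[CH2:5]=[C:6](C)C1CC1`, ethoxy in `[CH2:5]=[C:6](C)OCC`. That group sits directly on a reacting atom. C3-C6 forms at C6, O9-C5 forms at the methylene end, and a five-membered ring closes.

What does the group on C6 do to the barrier? One would expect positive charge to build on C6 during the attack on C5. The group on C6 should then decide how well that charge is tolerated. The forecaster reasoned that an ethoxy group would stabilise that charge very effectively through an oxygen lone pair. The forecaster thought the cyclopropyl group would donate through its bent ring bonds, but that it would stabilise the charge less. The forecaster also expected the ethoxy group to raise the filled orbital of the alkene further. It expected the ethoxy alkene to have the lower barrier, and it guessed a size for the gap.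

Barriers are counted from the separated molecules; unless something else is named they are given in electronic energy, in the gas phase, at ωB97M-V/def2-TZVP//B3LYP-D3(BJ)/def2-SVP. The blind forecast that the ethoxy member would have the lower barrier does not hold: the barrier in electronic energy above the separated molecules at ωB97M-V/def2-TZVP//B3LYP-D3(BJ)/def2-SVP in the gas phase for the cyclopropyl member, 23.5 kcal/mol, is lower than that for the ethoxy member, 29.5 kcal/mol. On the size of the gap between the members, the blind forecast of 3.0 kcal/mol for the gap by which the ethoxy member would lie below the other, both barriers taken in electronic energy above the separated molecules at ωB97M-V/def2-TZVP//B3LYP-D3(BJ)/def2-SVP in the gas phase, came out 9.0 kcal/mol too large. In the calculation, the barrier in electronic energy above the separated molecules at ωB97M-V/def2-TZVP//B3LYP-D3(BJ)/def2-SVP in the gas phase of the ethoxy member lies 6.0 kcal/mol above that of the cyclopropyl member.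

Next come the transition states, and with them a measure of bond change. The bond orders are of Wiberg's kind, in the IAO basis, at B3LYP-D3(BJ)/def2-SVP. Start at the changed atom: does C3-C6 stand apart from O9-C5 in the cyclopropyl member? At the transition state of the cyclopropyl member, O9-C5 and C3-C6 are about equally far along. And the ethoxy member? At the transition state of the ethoxy member, C3-C6 and O9-C5 are about equally far along. Do the shares of bond change, or the evenness of the two forming bonds, separate the members? The two members are about the same in the mean share of their change in bond order that the two forming bonds have made, the share of its change in bond order that C3-C6 has made, the share of its change in bond order that O9-C5 has made and the synchronicity, all at the transition state.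

Where does each step end? The reaction energy in electronic energy between the separate, relaxed molecules of the two sides at ωB97M-V/def2-TZVP//B3LYP-D3(BJ)/def2-SVP in the gas phase for the ethoxy member, -25.8 kcal/mol, is higher than that for the cyclopropyl member, -32.1 kcal/mol. One check remains: the barriers at the level used for the geometries. The barrier in electronic energy above the separated molecules at B3LYP-D3(BJ)/def2-SVP in the gas phase for the cyclopropyl member, 11.8 kcal/mol, is lower than that for the ethoxy member, 16.8 kcal/mol.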